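In the bicyclic lactone `C[C@:7]12[CH:10]=[CH:2][C@H:5]([O:8][C:3]1=O)[C:6](CO)=[CH:4]2`, the two bridgehead carbons are C7, which bears a methyl group, and C5, which bears a hydrogen atom. C6, next to C5, carries a hydroxymethyl group, and C3, next to C7, is the carbonyl carbon of the lactone. The reaction as drawn is `C[C@:7]12[CH:10]=[CH:2][C@H:5]([O:8][C:3]1=O)[C:6](CO)=[CH:4]2>>C[c:7]1[cH:10][cH:2][cH:5][c:6](CO)[cH:4]1.O=[C:3]=[O:8]`. As drawn, from left to right, this step is a retro-Diels-Alder loss of carbon dioxide from the bicyclic adduct of a 2-pyrone and an alkyne. Three bridges of two atoms each join C7 and C5: C10 and C2, C4 and C6, and C3 and O8. Two bonds break, C7-C3 and C5-O8, and the bridge of C3 and O8 leaves as `O=[C:3]=[O:8]`. In that molecule O8-C3 rises to a double bond. The six remaining carbons make up the benzene ring of `C[c:7]1[cH:10][cH:2][cH:5][c:6](CO)[cH:4]1`, where C4 stands between the methyl-bearing C7 and the hydroxymethyl-bearing C6. C7-C10, C7-C4, C2-C5 and C5-C6, drawn single in the bicycle, gain double-bond character. C10-C2 and C4-C6, drawn double there, become aromatic ring bonds. The geometries are those optimised in the gas phase, and a solvent model enters by single-point energies on them; barriers are told in electronic energy, at B3LYP-D3(BJ)/def2-SVP; a barrier is counted from the reactant at its lowest located minimum. From the gas phase to a conductor-like polarizable continuum model of acetonitrile this step's barrier goes from 15.4 kcal/mol to 14.0 kcal/mol; the shift with the change of medium is -1.4 kcal/mol. In the class as counted, 367 steps, the shift of the barrier has -1.0 kcal/mol as its median and -1.8 kcal/mol to -0.2 kcal/mol as the span of eight in ten; this step, itself counted, lies within that span. If a further step of this class is in question, the class's rule gives that step's barrier in the conductor-like model of acetonitrile as the one in the gas phase less 1.0 kcal/mol, in most cases within 0.8 kcal/mol, the span's greatest distance from the median; the margin tells how well the one medium's barrier can stand in for the other's, nothing on the continuum model's accuracy; the margin of this class is larger than half of its median shift (0.8 kcal/mol against 1.0 kcal/mol): in eight of ten counted steps the barrier shifts the same way, by -1.8 kcal/mol at one end and -0.2 kcal/mol at the other. On the present step 15.4 kcal/mol less 1.0 kcal/mol comes out at 14.4 kcal/mol, and the calculation in the conductor-like model of acetonitrile has 14.0 kcal/mol; the two lie 0.4 kcal/mol apart, inside the margin; the barrier in the gas phase, left as it is, lies 1.4 kcal/mol from the value computed in the conductor-like model of acetonitrile.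

How often such an estimate holds was counted on some computed cases of the class; for further cases it may hold less often.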